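I look at the drawing before anything else: `C/[N+:9]([O-:4])=[CH:5]/c1cccc(Cl)c1.C1CC1[C:8]#[CH:6]>>C[N:9]1[O:4][C:8](C2CC2)=[CH:6][C@@H:5]1c1cccc(Cl)c1`. C5 bears one hydrogen and the meta-chlorophenyl ring. N9 bears the methyl group and O4, and the formal charges sit on N9 and O4. C8 bears the cyclopropyl group. C6 is the terminal carbon, with one hydrogen. I commit to the bond changes now. C5-C6 forms. O4-C8 forms. C5-N9 drops to a single bond, and C6-C8 goes from triple to double as drawn. A ring of five atoms closes: C5, C6, C8, O4 and N9.

As drawn, from left to right, this step is a 1,3-dipolar cycloaddition of a nitrone to an alkyne.

How high should the climb be from these structures? The forecaster reasoned that an alkyne would be a poorer partner than an alkene because its linear triple bond would have to bend. The forecaster expected a barrier above that of an activated alkene. The forecaster judged that this level of theory would give barriers on the high side. And how far down should the product lie? The forecaster reasoned that two new single bonds would replace two pi bonds, and that the reaction energy would be negative on that account.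

Now I need an energy, and I fix my terms: what follows is electronic energy at ωB97M-V/def2-TZVP on geometries from B3LYP-D3(BJ)/def2-SVP in the gas phase, with each barrier counted from the separated molecules, wherever nothing else is named. The climb comes out as a 14.9 kcal/mol barrier in electronic energy above the separated molecules at ωB97M-V/def2-TZVP//B3LYP-D3(BJ)/def2-SVP in the gas phase. On that height, the blind forecast of 21.0 kcal/mol for the barrier in electronic energy above the separated molecules at ωB97M-V/def2-TZVP//B3LYP-D3(BJ)/def2-SVP in the gas phase turned out 6.1 kcal/mol too high.

Is that the only way to count it? The calculation also has a 22.7 kcal/mol barrier in electronic energy above the complex of the two partners at ωB97M-V/def2-TZVP//B3LYP-D3(BJ)/def2-SVP in the gas phase. I want the distance between the two zeros next. Counted from the complex of the two partners the barrier in electronic energy at B3LYP-D3(BJ)/def2-SVP in the gas phase is 9.7 kcal/mol higher than counted from the separated molecules. One caution: in a basis of this size each partner borrows the other's basis functions once the two are close, which lowers the complex and the transition state by a few kcal/mol against the separated molecules (basis-set superposition).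

I go back to one zero and change the method. I keep the structures. With the saddle point and the minima on both sides kept as optimised at B3LYP-D3(BJ)/def2-SVP, the barrier in electronic energy above the separated molecules in the gas phase comes to 11.0 kcal/mol at B3LYP-D3(BJ)/def2-SVP, 18.5 kcal/mol at B3LYP/6-31G(d), 13.7 kcal/mol at PBE0-D3(BJ)/def2-TZVP and 14.9 kcal/mol at ωB97M-V/def2-TZVP. I take the shifts one at a time. In electronic energy in the gas phase, the change from B3LYP-D3(BJ)/def2-SVP to B3LYP/6-31G(d)//B3LYP-D3(BJ)/def2-SVP raises the barrier, counted from the separated molecules, by 7.5 kcal/mol. In electronic energy in the gas phase, the change from B3LYP-D3(BJ)/def2-SVP to PBE0-D3(BJ)/def2-TZVP//B3LYP-D3(BJ)/def2-SVP raises the barrier, counted from the separated molecules, by 2.7 kcal/mol.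

Last I change the medium. Going from the gas phase to a conductor-like polarizable continuum model of acetonitrile at B3LYP-D3(BJ)/def2-SVP, in electronic energy, raises the barrier, counted from the separated molecules, by 4.0 kcal/mol. The second model of that medium gives its own answer: going from the gas phase to the SMD (solvation model based on density) continuum model of acetonitrile at B3LYP-D3(BJ)/def2-SVP, in electronic energy, raises the barrier, counted from the separated molecules, by 4.0 kcal/mol. Then the other solvent. Going from the gas phase to a conductor-like polarizable continuum model of toluene at B3LYP-D3(BJ)/def2-SVP, in electronic energy, raises the barrier, counted from the separated molecules, by 2.2 kcal/mol. Its second model comes in here: going from the gas phase to the SMD (solvation model based on density) continuum model of toluene at B3LYP-D3(BJ)/def2-SVP, in electronic energy, raises the barrier, counted from the separated molecules, by 2.6 kcal/mol.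

Where does the step lead? It leads to the ring `CN1OC(C2CC2)=C[C@@H]1c1cccc(Cl)c1`. The path ends with a reaction energy that comes to -40.7 kcal/mol in electronic energy between the minima at the two ends of the path at ωB97M-V/def2-TZVP//B3LYP-D3(BJ)/def2-SVP in the gas phase. The geometry's own method gives a reaction energy that comes to -34.7 kcal/mol in electronic energy between the minima at the two ends of the path at B3LYP-D3(BJ)/def2-SVP in the gas phase. The separate molecules give a reaction energy that comes to -48.4 kcal/mol in electronic energy between the separate, relaxed molecules of the two sides at ωB97M-V/def2-TZVP//B3LYP-D3(BJ)/def2-SVP in the gas phase. The blind forecast of -37.0 kcal/mol for the reaction energy in electronic energy between the separate, relaxed molecules of the two sides at ωB97M-V/def2-TZVP//B3LYP-D3(BJ)/def2-SVP in the gas phase turned out 11.4 kcal/mol too high.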